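Swap the group on nitrogen in an amine-borane, and what moves along with the climb to reduce formaldehyde?

The cyclobutyl member shows the whole job as drawn: `C[N@H+:4](C1CCC1)[BH3-:3].[CH2:9]=[O:2]>>C[N:4](C1CCC1)[BH2:3].[CH3:9][OH:2]`. Read it atom by atom. N4 bears a methyl group, the group that varies, the hydrogen H4 and the boron B3. It carries a formal plus charge, and the formal minus charge sits on B3. The boron holds three hydrogens, and H3 is the one that moves. The partner is formaldehyde, `[CH2:9]=[O:2]`, with C9 doubly bonded to O2. On the product side the former H3 sits on C9, the former H4 sits on O2, and the two formal charges are gone. So H3-C9 and H4-O2 form, B3-H3 and H4-N4 break, and C9-O2 drops to a single bond. All six members make and break these same bonds.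

What differs is the group on N4. That group is bonded to N4, and N4 is bonded to B3 and H4. Three members put a benzene ring straight onto N4: the 2-methoxyphenyl member `[BH3-:3][N@@H+:4](C)c1ccccc1OC`, the 4-methoxyphenyl member `[BH3-:3][N@@H+:4](C)c1ccc(OC)cc1` and the 4-bromophenyl member `[BH3-:3][N@@H+:4](C)c1ccc(Br)cc1`. In the 2-methoxyphenyl member the methoxy group stands on the ring carbon beside the one bonded to N4. In the 4-methoxyphenyl and 4-bromophenyl members the substituent stands straight across the ring from that carbon. The other three put a saturated carbon on N4. In the cyclobutyl member that carbon belongs to a four-membered ring, and in the isobutyl member `[BH3-:3][N@@H+:4](C)CC(C)C` and the benzyl member `[BH3-:3][N@@H+:4](C)Cc1ccccc1` it is a methylene group. The benzyl member carries a benzene ring too, one carbon away from N4.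

How high is the climb for each? Before any number, one convention: the setting, unless another is named: electronic energy, ωB97M-V/def2-TZVP//B3LYP-D3(BJ)/def2-SVP, the gas phase, with a barrier measured from the separated molecules. Set side by side, the first pair mixes the two groups of members, and the barrier in electronic energy above the separated molecules at ωB97M-V/def2-TZVP//B3LYP-D3(BJ)/def2-SVP in the gas phase for the cyclobutyl member, 3.2 kcal/mol, and that for the 2-methoxyphenyl member, 4.2 kcal/mol, are about the same. The next pair is a chain against a ring on nitrogen: the barrier in electronic energy above the separated molecules at ωB97M-V/def2-TZVP//B3LYP-D3(BJ)/def2-SVP in the gas phase for the 4-bromophenyl member, 2.6 kcal/mol, is lower than that for the isobutyl member, 4.9 kcal/mol. In the third pair, the barrier in electronic energy above the separated molecules at ωB97M-V/def2-TZVP//B3LYP-D3(BJ)/def2-SVP in the gas phase for the benzyl member, 3.4 kcal/mol, and that for the 4-methoxyphenyl member, 2.7 kcal/mol, are about the same. Over all six, the calculation spans a range of 2.3 kcal/mol between the lowest and the highest value of the barrier in electronic energy above the separated molecules at ωB97M-V/def2-TZVP//B3LYP-D3(BJ)/def2-SVP in the gas phase in the series.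

Now the reaction energies. In rising order of the reaction energy in electronic energy between the separate, relaxed molecules of the two sides at ωB97M-V/def2-TZVP//B3LYP-D3(BJ)/def2-SVP in the gas phase: the 4-bromophenyl member, -28.2 kcal/mol; the 4-methoxyphenyl member, -26.9 kcal/mol; the 2-methoxyphenyl member, -25.0 kcal/mol, and the benzyl member, -24.9 kcal/mol, and the isobutyl member, -24.8 kcal/mol, about the same; the cyclobutyl member, -23.6 kcal/mol.

Does the reaction energy go along with the barrier here?

Among the six members, in four of the five pairs that differ in both, the lower barrier in electronic energy above the separated molecules at ωB97M-V/def2-TZVP//B3LYP-D3(BJ)/def2-SVP in the gas phase goes with the lower reaction energy between the separate, relaxed molecules of the two sides, in the other one with the higher; in one further pair the barrier differs though the reaction energy does not.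

Next comes the transition state itself. The bond orders are of Wiberg's kind, in the IAO basis, at B3LYP-D3(BJ)/def2-SVP. Where on the path does the saddle point stand? In the calculation, the transition state is early in all six members. How do the two moving hydrogens compare? B3-H3 is further along than H4-O2 at the transition state of the isobutyl member, and at the transition state of the isobutyl member, H4-O2 and H4-N4 are about equally far along. Which values does the boron side take in two members with different groups on N4? B3-H3 stands at 44% of its change in bond order at the transition state of the 2-methoxyphenyl member, and B3-H3 stands at 52% of its change in bond order at the transition state of the isobutyl member. What do the distances look like around the two hydrogens? The optimised structure of the 4-bromophenyl member has H4-O2 at 1.40 Å and H3-C9 at 1.40 Å and H4-N4 at 1.12 Å and B3-H3 at 1.37 Å at the transition state of the 4-bromophenyl member. The isobutyl member has H4-O2 at 1.38 Å and H3-C9 at 1.34 Å and H4-N4 at 1.14 Å and B3-H3 at 1.40 Å at the transition state of the isobutyl member.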